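Read the drawn reaction from left to right: `C/[N+:2]([CH2-:1])=[CH:8]/[C:9](C)=[O:7].CC(C)[C:3]#[CH:6]>>CC(C)[C:3]1=[CH:6][CH2:1][N:2](C)[C@@H:8]1[C:9](C)=[O:7]`. C1 is the methylene end of the ylide `[CH2-:1]/[N+:2](C)=[CH:8]\[C:9](C)=[O:7]`, N2 carries a methyl group, and C8 at the other end carries the acetyl group. The alkyne `[CH:6]#[C:3]C(C)C` is the same in both reactions, with an isopropyl group on C3 and a hydrogen on C6. Two bonds form, C8-C3 and C1-C6, and the product `C[C:9](=[O:7])[C@@H:8]1[C:3](C(C)C)=[CH:6][CH2:1][N:2]1C` has a five-membered ring. The methyl member starts from the ylide `[CH2-:1]/[N+:2](C)=[CH:8]\C`, where a methyl group stands on C8 in place of the acetyl group. The group that changes sits directly on C8, an atom that gains a bond.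

The forecaster reasoned that the filled orbital of the ylide pushing into the empty orbital of the alkyne would set the pace. With a methyl group on C8, that filled orbital should sit high and the push should be strong. The forecaster thought the acetyl group would drain charge from C8 and lower that orbital. It reasoned that some of this conjugation would have to be given up as C8 bends toward C3. The acetyl ylide should also start from a more comfortable ground state and have further to climb. The forecaster expected the methyl member to have the lower barrier, with a gap that would reflect a poorer orbital match and the lost conjugation in the acetyl case.

Here the level is ωB97M-V/def2-TZVP//B3LYP-D3(BJ)/def2-SVP in the gas phase, energies are told in electronic energy and a barrier is measured from the separated molecules, save where something else is named. The blind forecast that the methyl member would have the lower barrier holds: the barrier in electronic energy above the separated molecules at ωB97M-V/def2-TZVP//B3LYP-D3(BJ)/def2-SVP in the gas phase for the acetyl member, 6.7 kcal/mol, is higher than that for the methyl member, 2.4 kcal/mol. On the size of the gap, the blind forecast of 3.0 kcal/mol for the gap by which the methyl member would lie below the other, both barriers taken in electronic energy above the separated molecules at ωB97M-V/def2-TZVP//B3LYP-D3(BJ)/def2-SVP in the gas phase, came out 1.3 kcal/mol too small, which counts as a hit. In the calculation, the barrier in electronic energy above the separated molecules at ωB97M-V/def2-TZVP//B3LYP-D3(BJ)/def2-SVP in the gas phase of the methyl member lies 4.3 kcal/mol below that of the acetyl member.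

What do the two transition states look like? The one of the acetyl member is s-cis, with the oxygen of the carbonyl group on the same side of its bond to C8 as the double bond to N2. By bond order is meant the Wiberg bond order in the IAO basis, by charge the IAO charge, at B3LYP-D3(BJ)/def2-SVP. Start at the atom that carries the change: C8-C3 at the transition state of the acetyl member, 2.64 Å, is longer than that bond at the transition state of the methyl member, 2.49 Å. At the other end of the ylide, C1-C6 at the transition state of the methyl member, 2.48 Å, is longer than that bond at the transition state of the acetyl member, 2.23 Å. Within the acetyl member, C1-C6 at the transition state of the acetyl member, 2.23 Å, is shorter than C8-C3, 2.64 Å. Within the methyl member, C8-C3 at the transition state of the methyl member, 2.49 Å, and C1-C6, 2.48 Å, are about the same, and at the transition state of the methyl member, C1-C6 and C8-C3 are about equally far along. Along the path, the transition state is early in both members.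

Now the four carbons that gain a bond. On the two ylide carbons, the charge on C8 at the transition state of the acetyl member, -0.21 e, is more negative than that at the transition state of the methyl member, -0.13 e, and the charge on C1 at the transition state of the methyl member, -0.31 e, is more negative than that at the transition state of the acetyl member, -0.19 e. On the two alkyne carbons, the charge on C3 at the transition state of the methyl member, -0.08 e, is more negative than that at the transition state of the acetyl member, -0.04 e, and the charge on C6 at the transition state of the acetyl member, -0.26 e, and that at the transition state of the methyl member, -0.28 e, are about the same.

The step ends at the ring products. For these, the reaction energy in electronic energy between the separate, relaxed molecules of the two sides at ωB97M-V/def2-TZVP//B3LYP-D3(BJ)/def2-SVP in the gas phase for the acetyl member, -71.9 kcal/mol, is higher than that for the methyl member, -84.9 kcal/mol. For comparison with the barriers above, the barrier in electronic energy above the separated molecules at B3LYP-D3(BJ)/def2-SVP in the gas phase for the methyl member, -0.3 kcal/mol, is lower than that for the acetyl member, 3.0 kcal/mol.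

How does the barrier go with the C8-C3 distance at the transition state?

In this pair the lower barrier in electronic energy above the separated molecules at ωB97M-V/def2-TZVP//B3LYP-D3(BJ)/def2-SVP in the gas phase goes with the shorter C8-C3 distance at the transition state.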